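How much does it cost the cyclohexyl radical to bond to this alkene? I write the step down: `c1nc(c2c(n1)[nH]cc2CC(N(C(=O)[CH:6]=[CH2:2])C)=O)-c1cc(cc(c1C)NC(=O)c1ccc(cc1)C1CC1)F.C1CCC[CH:1]C1>>C1CC1c1ccc(C(Nc2c(c(-c3ncnc4c3c(c[nH]4)CC(N(C(=O)[CH:6][CH2:2][CH:1]3CCCCC3)C)=O)cc(c2)F)C)=O)cc1`.

In kind, the step is an addition of a carbon radical to the unsubstituted end of an alkene that bears a carbonyl group.

Now I read the atoms. C1 is the radical carbon of the cyclohexyl ring. C2 is the methylene end of the alkene. C6 is the other alkene carbon, and it carries a carbonyl group. That carbonyl sits on a nitrogen that also bears a methyl group and a second carbonyl. Everything beyond C6 is drawn the same on both sides.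

Next, the bonds. One bond forms: C2-C1. No bond breaks as drawn. C2-C6 becomes a single bond, and C6 carries the radical in the product.

Two questions are open. How close are C1 and C2 at the transition state? Has C2-C6 moved off its alkene value there?

The transition state has C2-C1 of length 2.43 Å in the transition structure and a C2-C6 distance of 1.34 Å at the saddle. Beside that I place a C2-C6 distance of 1.33 Å in the path's first minimum and a C2-C6 distance of 1.48 Å at the end of the path. For the new bond I note C2-C1 measuring 1.54 Å at the path's end.

Now I turn to the energy: energies are gas-phase electronic energy, measured from the two partners' complex.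

A neural network potential named OrbMol v2 provided both energies and geometries.

How high is the climb? The computation finds a barrier that comes to 4.4 kcal/mol. Where does the step land? I write down a reaction energy that comes to -31.0 kcal/mol from start to end of the path. One arrangement and conformer of the partners was followed, and a lower one is not ruled out. The potential aims to copy ωB97M-V in def2-TZVPD.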